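In `CO[C:8]1=[C:3](C(C)(C)C)[CH2:6][O:2][C:1](=O)[CH2:4]1>>CO[C:8]([C:3](C(C)(C)C)=[CH2:6])=[CH2:4].O=[C:1]=[O:2]` two bonds have to break, C4-C1 and C6-O2, and both belong to one ring. The step drawn here, read from left to right, is a retro-hetero-Diels-Alder loss of carbon dioxide from a 3,6-dihydro-2-pyranone to a diene. The reactant, `CO[C:8]1=[C:3](C(C)(C)C)[CH2:6][O:2][C:1](=O)[CH2:4]1`, is a six-membered ring of five carbons and one oxygen. Going round it, C8 and C3 share the ring double bond, C3 is bonded to the methylene carbon C6, C6 to the ring oxygen O2, O2 to the carbonyl carbon C1, C1 to the methylene carbon C4, and C4 closes the ring at C8. The carbonyl oxygen on C1 stands outside the ring, and with C1 and O2 it makes up a cyclic ester group. No hydrogen changes its place in this step, and no bond forms between atoms that are unconnected in the reactant. Cutting C4-C1 and C6-O2 opens the ring at two places and leaves two fragments. One holds C1, O2 and the carbonyl oxygen and departs as carbon dioxide, `O=[C:1]=[O:2]`; here O2-C1 rises to a double bond. The other holds C4, C8, C3 and C6 as an open chain of four carbons, the diene `[CH2:4]=[C:8](OC)[C:3](=[CH2:6])C(C)(C)C`. In this chain C4-C8 rises to a double bond, C3-C6 rises to a double bond, and C8-C3 drops to a single bond. The two double bonds of the diene therefore end in the methylene groups C4 and C6, which carry nothing but their two hydrogens each. Each breaking bond has one of these methylene carbons at one end, C4 in C4-C1 and C6 in C6-O2, and an atom of the ester group at the other. The substituents stand one atom away from those bonds. C8, bonded to C4, bears a methoxy group, and C3, bonded to C6, bears a tert-butyl group. Both groups remain on their carbons and end up on the two inner carbons of the diene, side by side on neighbouring atoms, as they were on the ring double bond.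

How far a bond has come means the share that it has made of its change in Wiberg bond order between the path's two ends; energies are electronic, at B3LYP-D3(BJ)/def2-SVP, in the gas phase, counted from the minimum at the reactant end of the path. 28.2 kcal/mol is the barrier, -6.3 kcal/mol the reaction energy. At the saddle point C4-C1 measures 1.67 Å (bond order 0.73) and C6-O2 measures 2.21 Å (bond order 0.27). At the saddle point the two breaking bonds have come 47% of their way on the mean; its class, 409 steps computed alike, has a median of 53%, with eight of ten from 50% to 56%: this step lies under the lower end of that span. Halved at the median of their reaction energies, -0.4 kcal/mol, these steps show a median of 53% at the saddle points of the half with the lower reaction energies and of 54% in the other half: within a point of each other: in this class the two halves do not part; this step is of the half with the lower reaction energies. Its class beside two others computed alike, in the order of their median reaction energies; each gives that median and the median of how far the bonds have come at the saddle points: 223 steps of the kind a 1,3-dipolar cycloaddition of a nitrone to an alkyne: -43.3 kcal/mol, 31%; 251 steps of the kind a [2+2] cycloaddition of two ketenes to a 4-alkylidene beta-lactone (the diketene type): -30.8 kcal/mol, 33%; this step's own class, 409 steps: -0.4 kcal/mol, 53%. Of every 100 steps of this step's class 0 have the bond in C4-C1's place further along at the saddle point, 100 the one in C6-O2's place, and in 0 the two are level or no call can be made; in this step C6-O2 is the further along. In this step's class the bonds have come within 3 points of the class's median in eight of ten or more of the steps: so much to allow for on a next step of the class.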